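The reacting atoms of the nitrile ylide `CC[C:1]#[N+:8][CH2-:2]` differ in what they carry: C1, triple-bonded to N8, bears an ethyl group, and C2, the formally negative carbon bound to the formally positive N8, bears only hydrogens. The alkene `CCS[CH:6]=[CH2:4]` shows the same contrast: C6 bears an ethylthio group, and C4 is a bare methylene end. Each partner thus brings one substituted carbon and one unsubstituted carbon. Either way of joining the two ends gives a five-membered ring holding one nitrogen.

One path, named the substituted carbon at unsubstituted carbon path, forms C1-C4 and C2-C6 and ends in `CCS[C@@H:6]1[CH2:2][N:8]=[C:1](CC)[CH2:4]1`. In this ring C6 is bonded to C2, and C1 keeps its ethyl group and is double-bonded to N8. The rival path, named the substituted carbon at substituted carbon path, forms C1-C6 and C2-C4 and ends in `CCS[C@@H:6]1[CH2:4][CH2:2][N:8]=[C:1]1CC`. Here C6 is bonded directly to C1. On both paths C4-C6 drops to a single bond.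

The forecaster reasoned that C1 would be the most reactive end of the ylide, with the largest frontier coefficients. It reasoned that the sulfur lone pair would push electron density onto C4 and that any positive or radical character at C6 would be stabilized by the adjacent sulfur. The forecaster judged that C1 with C4 and C2 with C6 would be the electronically natural pairing. The opposite pairing would put the two substituted carbons against each other and would leave the large-coefficient ends unmatched. The forecaster expected that the substituted carbon at unsubstituted carbon path would have the lower barrier.

The level is ωB97M-V/def2-TZVP//B3LYP-D3(BJ)/def2-SVP in the gas phase and the energies are given in electronic energy, unless something else is named; a barrier is counted from the separated molecules. The blind forecast that the substituted carbon at unsubstituted carbon path would have the lower barrier does not hold: the barrier in electronic energy above the separated molecules at ωB97M-V/def2-TZVP//B3LYP-D3(BJ)/def2-SVP in the gas phase on the substituted carbon at unsubstituted carbon path, 4.3 kcal/mol, and that on the substituted carbon at substituted carbon path, 4.0 kcal/mol, are about the same.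

Each path is a single step from the separated molecules to the ring, and the geometry of its transition state is the next question. C2-C6 at the transition state of the substituted carbon at unsubstituted carbon path, 2.60 Å, is longer than C1-C4, 2.38 Å. For the rival pairing, C2-C4 at the transition state of the substituted carbon at substituted carbon path, 2.51 Å, is longer than C1-C6, 2.44 Å.

Set side by side, the barrier in electronic energy above the separated molecules at ωB97M-V/def2-TZVP//B3LYP-D3(BJ)/def2-SVP in the gas phase of the substituted carbon at substituted carbon path and that of the substituted carbon at unsubstituted carbon path lie 0.3 kcal/mol apart, which counts as about the same. The substituted carbon at substituted carbon path and the substituted carbon at unsubstituted carbon path lie too close to name a winner. Between the two ring products, the reaction energy in electronic energy between the separate, relaxed molecules of the two sides at ωB97M-V/def2-TZVP//B3LYP-D3(BJ)/def2-SVP in the gas phase on the substituted carbon at unsubstituted carbon path, -77.1 kcal/mol, and that on the substituted carbon at substituted carbon path, -77.5 kcal/mol, are about the same.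

The bond orders are of Wiberg's kind, in the IAO basis, at B3LYP-D3(BJ)/def2-SVP. Progress along the forming bonds comes next. C1-C4 and C2-C6 are about equally far along at the transition state of the substituted carbon at unsubstituted carbon path, and C2-C4 and C1-C6 are about equally far along at the transition state of the substituted carbon at substituted carbon path. The two paths are about the same in the mean share of their change in bond order that the two forming bonds have made and the synchronicity, all at the transition state. As for the place of the saddle point on the way to the ring, the transition state is early in both paths.

The geometry optimisations supply a second pair of barriers. The barrier in electronic energy above the separated molecules at B3LYP-D3(BJ)/def2-SVP in the gas phase on the substituted carbon at unsubstituted carbon path, 1.9 kcal/mol, and that on the substituted carbon at substituted carbon path, 1.3 kcal/mol, are about the same.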